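`Cl[C:1]([CH:8]=[CH2:4])=[CH2:9].COC(=O)[C:3](Br)=[CH2:6]`

Six atoms form the ring in which the bonds change: C9, C1, C8 and C4 of one molecule, C6 and C3 of the other. At the transition state this ring is exo, and the ester carbonyl group is s-cis to the C6-C3 double bond. The four-carbon molecule is a conjugated diene, `Cl[C:1]([CH:8]=[CH2:4])=[CH2:9]`. Its two double bonds, C1-C9 and C4-C8, are joined through the C8-C1 single bond. C9 and C4 are the methylene ends of the chain. C1, an inner carbon, carries the chlorine atom, and C8, the other inner carbon, carries a hydrogen atom. The partner is an alkene, `COC(=O)[C:3](Br)=[CH2:6]`, with the single double bond C6-C3. C6 is a methylene end with no substituent. C3 carries a bromine atom and a methyl ester group, the latter attached through its carbonyl carbon.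

Two bonds form in the reaction. C4-C6 forms between the methylene end beside C8 and the methylene end of the alkene. C9-C3 forms between the methylene end beside the chlorine-bearing carbon and the carbon that holds bromine and the ester group. C8-C1 rises to a double bond, and C4-C8, C1-C9 and C6-C3 each drop to a single bond.

The product is `COC(=O)[C@:3]1(Br)[CH2:9][C:1](Cl)=[CH:8][CH2:4][CH2:6]1`, a cyclohexene with a ring of six carbons. Its one remaining carbon-carbon double bond joins C1 and C8 inside the ring. The chlorine atom stays on C1, now an alkene carbon of the ring. Bromine and the methyl ester group both stay on C3, a ring stereocentre drawn as one enantiomer. The methylene carbon C9 links C3 to C1, and the adjacent methylene carbons C6 and C4 link C3 to C8 around the other side of the ring.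

39 reactions that we have computed ourselves make up a card of this reaction's class: each, as drawn, a Diels-Alder reaction, each with a path that joins its two ends; all of them are computed here along the path that puts the dienophile's carbonyl, cyano or nitro group exo (away from the diene's inner carbons) and places the carbon that bears it 1,3 to the diene's substituted carbon on the new ring, and pair a 2-substituted open-chain diene with a 1,1-disubstituted alkene. At ωB97M-V/def2-TZVP//B3LYP-D3(BJ)/def2-SVP in the gas phase, all energies are electronic; a barrier counts from the separated molecules. The card's barriers have a median of 17.6 kcal/mol; eight of ten lie between 15.8 kcal/mol and 18.5 kcal/mol. Tried on its own members, each left out in turn, the median of the others misses the calculated barrier by 1.0 kcal/mol on the mean; 90% of these estimates lie within two kcal/mol. For this reaction the estimate, the median of the other members, is 17.6 kcal/mol. Computed for this reaction itself, the barrier is 18.1 kcal/mol. Against the card's middle eight tenths this barrier lies inside the span. At 0.5 kcal/mol too low, the estimate's miss is about as large as the card's mean error of 1.0 kcal/mol. At the saddle point, for C4-C6 the card's middle eight tenths run from 1.99 Å to 2.11 Å, the card's estimate is 2.05 Å, the calculated length 2.07 Å; for C9-C3 the card's middle eight tenths run from 2.45 Å to 2.64 Å, the card's estimate is 2.55 Å, the calculated length 2.50 Å. By how far its bonds have changed, this is an early transition state.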